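Question: in the step `CC(=O)[C:5]#[N+:1][N-:4]C.CN(C)C(=O)[C:2]#[N:3]>>CC(=O)[c:5]1[n:1][n:4](C)[c:2](C(=O)N(C)C)[n:3]1`, what sits at the reacting atoms of each molecule, and which bonds are new on the product side?

Answer: in `C[N-:4][N+:1]#[C:5]C(C)=O` an acetyl group sits on C5 and a methyl group on N4, with N1 between these two atoms. In `CN(C)C(=O)[C:2]#[N:3]` a dimethylamide group sits on C2, and N3 at the other end of the triple bond carries no substituent.

The step drawn here, read from left to right, is a 1,3-dipolar cycloaddition of a nitrile imine to a nitrile.

The first molecule is an open chain of C5, N1 and N4, with a triple bond C5-N1 and a single bond N1-N4; as drawn, N1 bears a positive formal charge and N4 a negative one. The second molecule is neutral, with its triple bond N3-C2. The product side holds one molecule, `CC(=O)[c:5]1[n:3][c:2](C(=O)N(C)C)[n:4](C)[n:1]1`, with a five-membered ring of three nitrogens and two carbons. Two bonds form: C5-N3 joins the carbon end of the chain to the nitrogen of the second molecule, and N4-C2 joins the chain's nitrogen end to the carbon bearing the dimethylamide group. No bond breaks as drawn. C5-N1 and N3-C2, triple on the reactant side, are bonds of the ring on the product side. The product carries no formal charges.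

One set of geometries, optimised at B3LYP-D3(BJ)/def2-SVP, serves both levels; the comparison is of electronic energies in the gas phase; a reaction energy is the difference between the separate, relaxed molecules of the two sides. At B3LYP/def2-SVP this step's reaction energy is -81.0 kcal/mol; at B3LYP-D3(BJ)/def2-SVP it is -87.7 kcal/mol: the reaction energy shifts by -6.7 kcal/mol. Within the class, over 63 counted steps, shifts run from -7.2 kcal/mol to -4.5 kcal/mol in eight cases of ten, with a median of -6.2 kcal/mol; this step, one of those counted, lies inside that span. For a further step in this class, take 6.2 kcal/mol off its reaction energy at B3LYP/def2-SVP to estimate the one at B3LYP-D3(BJ)/def2-SVP, allowing 1.7 kcal/mol (how far that span reaches from its median); such a margin covers the move from one level to the other and says nothing of the error left at the second. Worked on this step, -81.0 kcal/mol less 6.2 kcal/mol makes -87.2 kcal/mol; at B3LYP-D3(BJ)/def2-SVP the calculation gives -87.7 kcal/mol; the two values lie 0.5 kcal/mol apart, inside the margin.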